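I start with what has to be made and broken, and the drawn reaction lays that out by atom label: `COC(=O)[c:8]1[cH:3][cH:2]oc(=O)[cH:1]1.CO[C:4]#[C:7]C>>COC(=O)[C:8]1=[CH:3][C@@H:2]2OC(=O)[C@H:1]1[C:4](OC)=[C:7]2C`. As drawn, from left to right, this step is a Diels-Alder reaction of a 2-pyrone with an alkyne.

Two bonds form: C1-C4 joins the alkyne carbon C4 to the pyrone carbon C1, and C2-C7 joins the alkyne carbon C7 to the pyrone carbon C2. Nothing is cut through: every pair of atoms bonded in the two starting molecules stays bonded in the product. The rest is a reshuffle of bond orders. C4-C7, the triple bond, drops to a double bond. In the pyrone, C1-C8 drops to a single bond, C3-C2 drops to a single bond, and C8-C3 rises to a double bond.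

Now for what sits where. The pyrone, `COC(=O)[c:8]1[cH:3][cH:2]oc(=O)[cH:1]1`, is a six-membered ring of five carbons and one oxygen, a cyclic ester with its carbonyl carbon in the ring. Going round from the ring oxygen, one meets C2, C3, C8, C1 and then the carbonyl carbon. C2 carries one hydrogen and is bonded to the ring oxygen. C3 carries one hydrogen. C8 carries the methyl ester group. C1 carries one hydrogen and stands between C8 and the ring carbonyl carbon. The ester group is therefore on the atom next to C1, and the two pyrone carbons that take on new bonds are C1 and C2.

The alkyne, `C[C:7]#[C:4]OC`, has a methoxy group on C4 and a methyl group on C7. As drawn, the methoxy-bearing C4 ends up bonded to C1, the carbon beside the ring carbonyl, and the methyl-bearing C7 ends up bonded to C2, the carbon beside the ring oxygen.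

The product, `COC(=O)[C:8]1=[CH:3][C@@H:2]2OC(=O)[C@H:1]1[C:4](OC)=[C:7]2C`, is a bicycle: two bridgehead carbons joined by three bridges of two atoms each. C1 and C2 are the bridgeheads, each with its one hydrogen and each now a stereocentre. One bridge is C8 and C3, double-bonded, with the ester group on C8. Another is C4 and C7, double-bonded, with the methoxy group on C4 and the methyl group on C7. The third is the cyclic ester unit, its carbonyl carbon on C1 and its oxygen on C2.

Energies are electronic, at B3LYP-D3(BJ)/def2-SVP in the gas phase, counted from the complex of the two partners; how far a bond has come means the share made of its change in Wiberg bond order between the path's two ends. The step has a barrier of 26.1 kcal/mol and a reaction energy of -35.9 kcal/mol. The saddle point has C1-C4 at 2.20 Å (bond order 0.31) and C2-C7 at 2.32 Å (bond order 0.28). 30%: so far, on the mean, the two forming bonds have come at the saddle point; over 234 steps of the class, computed alike, the median is 33%, and the middle eight tenths run from 31% to 35%: this step lies at the lower edge of that span, within a point of its end. Cut in two at their median reaction energy, -32.0 kcal/mol, these steps part so: the more downhill half has its saddle points at a median of 32%, the other half at 34%: in this class the bonds have come less far at the saddle points of the more downhill steps; this step is of the more downhill half. Taken class by class, 159 classes computed alike: the classes' saddle points lie at a median of 26% in the third with the most downhill median reaction energies (-108.0 kcal/mol to -34.6 kcal/mol), 39% in the middle third, 51% in the third at the uphill end (-9.5 kcal/mol to +38.3 kcal/mol); this step's class, at -32.0 kcal/mol, belongs to the middle third; for related steps textbooks know this direction, the more downhill the earlier the saddle point, as the Hammond postulate. Within 2 points of the median of this step's class: there lie eight of ten or more of its steps, and so much a next step of the class has to allow for; less far the more downhill that next step is.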